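The question a forecaster would ask of this drawing is how readily the quinoline ring should accept charge: `c12c(c([c:1]([Cl:6])cc2Cl)O[C@H]2/C(=C\C[C@H]3[C@@]4(CCC([C@]([C@H]4CCC3=C)(COC(=O)C)C)=O)C)C(=O)OC2)nccc1.[c:4]1([O-:5])ccc(F)cc1>>O=C1/C([C@@H](CO1)Oc1[c:1]([O:5][c:4]2ccc(F)cc2)cc(c2cccnc21)Cl)=C/C[C@H]1[C@@]2(C)[C@@H]([C@](COC(C)=O)(C(=O)CC2)C)CCC1=C.[Cl-:6]`. The drawing shows an attack by an anionic nucleophile at an aromatic carbon that bears a halogen. In the substrate, Cl6 sits on C1, and the ring carbon next to C1 bears the ether oxygen. In the 4-fluorophenoxide, O5 carries the negative charge and is bonded to C4. The bond C1-O5 forms and the bond C1-Cl6 breaks, giving chloride. The side chain of the substrate, with its ketone and its acetate ester, takes no part in the bonds that change.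

The forecaster judged the activation to be only moderate. It reasoned that the ring had no nitro or cyano group to help. The forecaster thought that charge arriving on the ring could reach the quinoline nitrogen. It assumed that the second chlorine would help inductively. The forecaster judged the neighbouring ether oxygen to be a mixed influence. It pictured the phenoxide in the gas phase as a delocalised, fairly soft anion, slightly weakened by its fluorine. The forecaster reasoned that ion-dipole contacts between the partners would have to be partly given up. The anion's charge would have to go into a ring that is not strongly accepting, and the forecaster reasoned that this would set the barrier.

For the transition state, the forecaster pictured a forming carbon-oxygen bond that was advanced but clearly longer than a normal aryl ether bond. The carbon-chlorine bond should be moderately stretched, since the loss of chloride would accompany the addition.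

For the energies, gas-phase free energy (low modes after Grimme, 1 atm and 298 K) is meant, counted from the partners' complex. The source of both energies and geometries is OrbMol v2, which is a neural network potential.

The calculation comes out at a 24.0 kcal/mol barrier; the blind forecast of 23.0 kcal/mol for the barrier lies 1.0 kcal/mol under the calculated value. Across the whole step, the energy balance is a -13.6 kcal/mol reaction energy from start to end of the path, the products lying together as one complex. Only one starting conformer and arrangement of the partners was followed.

Now the bonds, where GFN2-xTB gave charges and Wiberg bond orders. The saddle point has a C1-O5 bond order of 0.60 at the transition state, beside a C1-Cl6 bond order of 0.88. The phenoxide's own bond to its oxygen shows a C4-O5 bond order of 1.11.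

Turning to the new ether link, the product carries a C1-O5 separation of 1.36 Å in the path's last minimum. The optimised saddle point shows C1-O5 of length 1.68 Å in the transition structure; the guess of 1.85 Å for C1-O5 is 0.17 Å longer than the calculated value.

On the chlorine side, the reactant has C1-Cl6 of length 1.73 Å at the reactant end of the path. The same bond in the saddle point shows C1-Cl6 at 1.81 Å at the transition state; the guess of 2.12 Å for C1-Cl6 is 0.31 Å longer than the calculated value. The potential stands in for ωB97M-V with def2-TZVPD. The energy of the saddle point was lowered by three tenths of a kcal/mol, a shift fitted to DFT on related steps.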